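`C[C:10]#[N+:7][N-:4]/[CH:3]=[C:5](/C1CCC1)[CH3:8]`

Here are the two bonds to watch, H8-C10 to make and H8-C8 to break, in the reaction as drawn: `C[C:10]#[N+:7][N-:4]/[CH:3]=[C:5](/C1CCC1)[CH3:8]>>C/[CH:10]=[N:7]/[N:4]=[CH:3]\[C:5](C1CCC1)=[CH2:8]`. The step drawn here, read from left to right, is a [1,6] shift of hydrogen from a methyl group, cis to the dipole on the far carbon of the vinyl group, to the nitrile carbon of an N-vinyl nitrile imine, giving an azine. This shift is one of two rival steps of this nitrile imine, and this calculation does not show it to beat the other, ring closure to a 4H-pyrazole.

What do you have on the left? A nitrile imine. C10 carries a methyl group and is triply bonded to N7, N7 bears the positive charge, and N4 bears the negative charge and is joined to C3. C3 holds one hydrogen and is doubly bonded to C5. What sits on C5? Two groups: C8, the methyl carbon that holds H8, and a cyclobutyl ring of four carbons. And what do you have on the right? An azine with no formal charges. H8 passes from C8 to C10. How many hydrogens does C8 keep? Two, and it is now a methylene end on C5. C8-C5 rises to a double bond, C5-C3 drops to a single bond, and C3-N4 rises to a double bond. What does C10 hold on the right? H8, the methyl group and a double bond to N7, where the left side has a triple bond.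

The two levels differ in how the energy is computed, not in the structures: the geometries are those of B3LYP-D3(BJ)/def2-SVP; electronic energies in the gas phase are used throughout; a reaction energy is the difference between the reactant and the product, each at its lowest located minimum. For this step the calculation gives a reaction energy of -18.8 kcal/mol at B3LYP-D3(BJ)/def2-SVP and of -20.1 kcal/mol at B3LYP-D3(BJ)/def2-TZVP; the shift is -1.3 kcal/mol. Among the 99 steps counted for this class, the shift has a median of -1.4 kcal/mol, eight of ten from -1.9 kcal/mol to -0.7 kcal/mol; this step, not one of those counted, lies inside that span. For a further step of this class, take 1.4 kcal/mol off the value at B3LYP-D3(BJ)/def2-SVP, and the result estimates that step's reaction energy at B3LYP-D3(BJ)/def2-TZVP; 0.7 kcal/mol is the margin, that span's farthest reach from its median; such a margin covers the move from one level to the other and says nothing of the error left at the second. Applied to this step, the rule turns -18.8 kcal/mol into -20.2 kcal/mol (less 1.4 kcal/mol); the value computed at B3LYP-D3(BJ)/def2-TZVP is -20.1 kcal/mol, a gap of 0.1 kcal/mol, inside the margin; without the median shift the two values lie 1.3 kcal/mol apart.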